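`c1ccc(C[C@@H:1]2[CH:2]=[N:4][CH2:9]2)cc1`

A benzyl group sits on C1 of `c1ccc(C[C@@H:1]2[CH:2]=[N:4][CH2:9]2)cc1`, and C1 also carries one hydrogen and is joined to C2 and C9. C2 carries one hydrogen and is double-bonded to N4. C9 is a plain methylene, bonded to N4 on one side and to C1 on the other. The ring has four members, one of them nitrogen, and the benzyl group stands outside it. C1 is a stereocentre as drawn.

The drawn product is `c1ccc(C/[CH:1]=[CH:2]\[N:4]=[CH2:9])cc1`, an open chain. The benzyl group is still on C1, and it lies on the same side of the double bond between C1 and C2 as N4 does. The stereocentre is gone. C9 ends up as a terminal methylene on N4.

As drawn, from left to right, this step is a four-electron ring opening of a 1-azetine.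

Reading the two drawings against each other gives the list of changes. C1-C9 breaks. C1-C2 rises to a double bond. N4-C9 rises to a double bond. C2-N4 drops to a single bond. No atoms that were apart in the ring become bonded.

What is open is the shape of the top of the path. How long is C1-C9 at the transition state? The calculation begins with C1-C9 at 1.56 Å at the reactant end of the path; next comes C1-C9 at 2.15 Å at the transition state.

The bond orders are of Wiberg's kind, in the IAO basis and the charges are IAO charges, at B3LYP-D3(BJ)/def2-SVP.

How far has the breaking bond come, and where do the three other bonds stand at that point? The optimised saddle point has a bond order of 0.58 for C1-C9 at the transition state, and C1-C9 has made 44% of its change in bond order. Its other three bonds come out with a bond order of 1.32 for C1-C2, a bond order of 1.36 for N4-C9 and a bond order of 1.60 for C2-N4.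

Does either carbon of the breaking bond take up charge as the two part? The ring begins with C1 with a charge of -0.13 e at the reactant end of the path and C9 with a charge of -0.13 e. Next come C1 with a charge of -0.17 e at the transition state and C9 with a charge of -0.11 e.

Where between ring and open chain does this structure lie? The saddle point is central, and the path has a single stage.

That leaves the cost of the step and the place where it ends. Barriers are counted from the minimum at the reactant end of the path; unless something else is named they are given in free energy (low modes after Grimme, 1 M), in the gas phase, at ωB97M-V/def2-TZVP//B3LYP-D3(BJ)/def2-SVP. Computed, the ring has to pass a barrier in free energy (low modes after Grimme, 1 M) above the minimum at the reactant end of the path at ωB97M-V/def2-TZVP//B3LYP-D3(BJ)/def2-SVP in the gas phase that comes to 40.0 kcal/mol. For the open chain, the calculation gives a reaction energy of -2.9 kcal/mol in free energy (low modes after Grimme, 1 M) between the minima at the two ends of the path at ωB97M-V/def2-TZVP//B3LYP-D3(BJ)/def2-SVP in the gas phase.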